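`N/[C:5]([O:3][CH:6]=O)=[CH:8]\O`

An amino group sits on C5 and a hydroxyl group on C8 in the step `N/[C:5]([O:3][CH:6]=O)=[CH:8]\O>>N[C:5](=[O:3])[C@H:8](O)[CH:6]=O`. A carbon-carbon bond forms, a carbon-oxygen bond breaks, a carbon-oxygen single bond becomes a double bond and a carbon-carbon double bond becomes a single bond: this step and the other members of its class, steps that start from one molecule, taken from a public data set and computed anew, share this pattern of bonds. For the class it counts which bonds change and which of them share an atom, nothing else in the molecule; no member has more than 10 non-hydrogen atoms.

What is the starting molecule? It is an open chain in which a double bond joins C5 to C8. C5 bears the amino group and O3, while C8 bears the hydroxyl group and one hydrogen. O3 links C5 to C6. C6 is a formyl carbon, with one hydrogen and a double-bonded oxygen, and the reactant is a formate ester of an enol.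

Which bonds change? C6-C8 forms and C6-O3 breaks, and the formyl group passes from O3 to C8. C5-O3 rises to a double bond, and C5-C8 drops to a single bond. At the saddle point, C5, O3, C6 and C8 form a ring of four atoms.

What is new in the product? It is again an open chain, with a primary amide at C5, where O3 is now the carbonyl oxygen. C8 now carries the formyl group beside its hydroxyl group and its hydrogen, and it is a stereocentre as drawn.

Electronic energies in the gas phase, barriers from the minimum at the reactant end of the path; both levels on geometries from B3LYP-D3(BJ)/def2-SVP. At B3LYP-D3(BJ)/def2-SVP this step's barrier is 35.1 kcal/mol, at ωB97M-V/def2-TZVP 35.4 kcal/mol: a move by +0.3 kcal/mol. Among the 82 steps of its class computed alike the median move is +1.4 kcal/mol; between -0.2 kcal/mol and +2.8 kcal/mol lie eight of ten: this step lies inside that span. The class's median move, +1.4 kcal/mol, is smaller than the allowance, so it is the allowance that counts; the barrier at ωB97M-V/def2-TZVP of a next step computed alike is estimated by its barrier at B3LYP-D3(BJ)/def2-SVP with the class's median added, give or take 1.6 kcal/mol: in the class itself that held for eight of ten or more of the steps. If nothing is added, this step's barrier at B3LYP-D3(BJ)/def2-SVP is 0.3 kcal/mol off the one at ωB97M-V/def2-TZVP; the class's median added gives a sum of 36.5 kcal/mol, 1.1 kcal/mol away: within the allowance; here the barrier at B3LYP-D3(BJ)/def2-SVP taken as it is lies nearer than the sum. This step is one of the 82 steps counted.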